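Let's start at the reactant end of the path, where you have the two molecules exactly as drawn. One is `O=[C:3]=[CH:6]F`, the other `FC(F)(F)[CH:8]=[O:2]`. Look at the first of them: C3 stands in the middle of a chain of double bonds, joined to an oxygen on one side and to C6 on the other, and C6 carries the fluorine and a hydrogen. Now the second: C8 carries a hydrogen and the trifluoromethyl group, and it is double-bonded to O2.

Where do we want to end up? At `O=[C:3]1[C@@H:6](F)[C@@H:8](C(F)(F)F)[O:2]1`. This product has a ring of four atoms, and it is a lactone. Read round the ring and you meet C3, C6, C8 and O2. Each molecule gives two neighbouring atoms to it: C3 and C6 from the one, C8 and O2 from the other. The fluorine stays on C6, the trifluoromethyl group stays on C8, and each of those carbons keeps its hydrogen.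

What has to happen, then? Two new bonds form, C6-C8 and C3-O2. Nothing breaks outright: C6-C3 drops to a single bond, and so does C8-O2. The oxygen outside the ring stays double-bonded to C3.

That leaves three things open. Where along the path does the transition state lie? How high is it? And do the two new bonds change together, or one after the other?

You need two conventions for the walk. The bond orders are of Wiberg's kind, in the IAO basis and the charges are IAO charges. Also, barriers are counted from the complex of the two partners; unless something else is named they are given in electronic energy, in the gas phase, at B3LYP-D3(BJ)/def2-SVP.

Pick a point on the climb and look at the atoms of the new ring. At 25% of the stretch of the path in which the bonds change the electronic energy at B3LYP-D3(BJ)/def2-SVP in the gas phase is 13.1 kcal/mol above the complex of the two partners, with C6-C8 at 2.27 Å (bond order 0.22), C3-O2 at 2.17 Å (0.16).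

Where, then, is the top of the climb? The transition state comes at 29% of the stretch of the path in which the bonds change. How far have the bond changes come at that point? Judged by how far the bond changes have come, the transition state is early. And how high is that top? The calculation finds a 13.5 kcal/mol barrier in electronic energy above the complex of the two partners at B3LYP-D3(BJ)/def2-SVP in the gas phase, and right beside it stands a 15.2 kcal/mol barrier in electronic energy above the complex of the two partners at ωB97M-V/def2-TZVP//B3LYP-D3(BJ)/def2-SVP in the gas phase.

Now for the last question, the one about the two new bonds. Give each of them its own mark on the path. C6-C8 is half changed at 41% of the stretch of the path in which the bonds change, and C3-O2 is half changed at 47% of that stretch. What do you get for the stretch as a whole? Along the path the bonds change in one stage.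

One more stop, towards the product end: look again at the same two bonds, in the ring that is closing. At 75% of the stretch of the path in which the bonds change the electronic energy at B3LYP-D3(BJ)/def2-SVP in the gas phase is 19.0 kcal/mol below the complex of the two partners, with C6-C8 at 1.73 Å (bond order 0.85), C3-O2 at 1.44 Å (0.89).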